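Every bond stays in place on both sides of this step, and the start and the end are drawn alike: `c1(-c2ccc(cc2)Br)nc2n(c1/C=[N:6]/[CH:2]1[CH2:4][CH2:5][CH2:3][CH2:1][CH2:7]1)nc(-c1c(Br)cccc1)s2`. You ask: what does this ring pay for its first move? Start by finding the moving part, the ring C2-C4-C5-C3-C1-C7, with C7 bonded back to C2. Its only substituent is N6 on C2, and the other ring atoms are methylene carbons. What happens here is a cyclohexane ring passing out of its chair. Beyond N6 lies the imine carbon, which carries the fused heteroaromatic unit and its pair of bromophenyl groups. In the chair, N6 on C2 is axial. The path starts from this chair, which need not be the lower one. A chair lies at the start and a twist-boat at the end. OrbMol v2 (a neural network potential) supplied both energies and geometries.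

The forecaster started from bare cyclohexane, where leaving the chair meant crossing a half-chair-like crest with several ring torsions flattening at once, and where the twist-boat stayed above the chair by keeping some eclipsing and some cross-ring crowding. With N6 on C2 as the only substituent and plain methylene carbons everywhere else, it judged that the change from the parent ring would be modest. It reasoned that the imine nitrogen was slim at its point of attachment, being bonded to only its pair of neighbours, with a lone pair that took up little room and a double bond that could turn away from the ring, which kept the axial penalty against the hydrogens across the ring small. That strain was already present at the start, and the forecaster saw the twist-boat relieving it by splaying N6 toward a more equatorial-like position, which would trim both numbers, the end point more than the crest, as the crest kept part of the crowding. The large fused heteroaromatic unit sat far off beyond the imine link and could rotate freely, and the forecaster allowed it only weak dispersion contact with the ring, which might favour the compact start and offset some of that relief. It also took the electronic conjugation of the imine to stay unchanged. It therefore committed to a barrier a little below the parent value and an end point a little below the parent's as well.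

The potential was built to copy ωB97M-V with def2-TZVPD. Now for the answer to your question. Energies are gas-phase electronic energy, counted from the starting form. The step costs a barrier of 11.6 kcal/mol. The path started from a single starting conformer. The guess of 10.2 kcal/mol for the barrier lay 1.4 kcal/mol too low. The step ends 5.8 kcal/mol above its start. That leaves 5.8 kcal/mol for the reverse step. On the end minus the start the forecaster said 4.9 kcal/mol, which is 0.9 kcal/mol too low. Track the ring through the step: the ring's puckering amplitude is 0.57 Å in the chair, 0.58 Å at the saddle and 0.79 Å in the twist-boat. This is the first leg of a ring inversion; the way on to the other chair was not computed.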